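`C=[C:5]1[O:4][C:1](=O)[C@:7]1(C)C(=O)C(F)(F)F`

As drawn, C5 carries a methylene group through a double bond, and C7 carries a methyl group and a trifluoroacetyl group, in the reaction `C=[C:5]1[O:4][C:1](=O)[C@:7]1(C)C(=O)C(F)(F)F>>C=[C:5]=[C:7](C)C(=O)C(F)(F)F.O=[C:1]=[O:4]`. The step drawn here, read from left to right, is a loss of carbon dioxide from a 4-alkylidene beta-lactone to an allene. The reactant contains one four-membered ring of three carbons and one oxygen. In that ring, C5 is joined to O4 and C7, and C1 is joined to O4 and C7; C1 also bears a carbonyl oxygen outside the ring. The four different substituents on C7 are C1, C5, the methyl carbon and the acyl carbon, and the drawing gives this centre a defined configuration. The trifluoroacetyl group is attached to C7 through its carbonyl carbon, and the three fluorines stand on the neighbouring carbon. Two molecules stand on the product side. One is an allene, in which the methylene carbon, C5 and C7 form a chain linked by two double bonds. The other is carbon dioxide, in which C1 is doubly bonded to O4 and to the former carbonyl oxygen. Two ring bonds break: C7-C1 and O4-C5. C7-C5 rises to a double bond, and C1-O4 rises to a double bond. No pair of atoms unbonded in the reactant becomes bonded in the products. The geometries come from B3LYP-D3(BJ)/def2-SVP and stay the same at both levels; the energies are electronic, in the gas phase; reaction energies are differences between the separate, relaxed molecules of the two sides. The reaction energy of this step is -6.8 kcal/mol at B3LYP-D3(BJ)/def2-SVP, -14.8 kcal/mol at B3LYP-D3(BJ)/def2-TZVP; the shift is -8.0 kcal/mol. For this class (60 counted steps), shifts run from -7.3 kcal/mol to -5.8 kcal/mol in eight cases of ten, with a median of -6.2 kcal/mol; this step is among those counted and lies under that span. With a further step of this class in hand, the estimate of the reaction energy at B3LYP-D3(BJ)/def2-TZVP is the value at B3LYP-D3(BJ)/def2-SVP less 6.2 kcal/mol; the margin is 1.1 kcal/mol, that span's farthest reach from its median; such a margin covers the move from one level to the other and says nothing of the error left at the second. This step by the rule: -6.8 kcal/mol less 6.2 kcal/mol comes to -13.0 kcal/mol; the calculation at B3LYP-D3(BJ)/def2-TZVP has -14.8 kcal/mol, 1.8 kcal/mol away, outside the margin.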